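`C[C:2]1=[C:8](C2OCCO2)[O:4][C:9](=[O:6])[C:5]1=O`

A methyl group sits on C2, and a dioxolane ring, attached through its carbon between the two oxygens, sits on C8 in the reaction `C[C:2]1=[C:8](C2OCCO2)[O:4][C:9](=[O:6])[C:5]1=O>>C[C:2]([C:8](C1OCCO1)=[O:4])=[C:5]=O.[C-:9]#[O+:6]`. The step drawn here, read from left to right, is a loss of carbon monoxide from a furan-2,3-dione to an alpha-oxoketene.

What does the reactant look like? It is a five-membered ring of C2, C8, O4, C9 and C5. C2 and C8 are joined by a double bond, O4 is the ring oxygen, C9 carries the carbonyl oxygen O6, and C5 carries a second carbonyl oxygen.

Which bonds break? O4-C9 breaks and C9-C5 breaks, which opens the ring and frees C9 with O6 as `[C-:9]#[O+:6]`. C9-O6 is drawn there as a triple bond, with a negative formal charge on C9 and a positive one on O6.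

What becomes of the remaining atoms? C8-O4 rises to a double bond, a ketone carbonyl at C8. C5-C2 rises to a double bond. C2-C8 drops to a single bond. The result is `C[C:2](=[C:5]=O)[C:8](=[O:4])C1OCCO1`, in which C2 bears the methyl group and the ketene unit runs from C2 through C5 to its oxygen.

Barriers are told in electronic energy, at B3LYP-D3(BJ)/def2-SVP; the zero of every barrier is the reactant at its lowest located minimum; nothing was optimised in a solvent model: the gas-phase geometries are kept, and the energy in such a model is computed on them as they are. This step's barrier is 33.3 kcal/mol in a conductor-like polarizable continuum model of acetonitrile and 34.9 kcal/mol in the SMD (solvation model based on density) continuum model of acetonitrile; that makes a shift of +1.6 kcal/mol. Taking the 368 counted steps of the class together, eight of ten shifts lie from +0.9 kcal/mol to +1.5 kcal/mol, around a median of +1.2 kcal/mol; this step is one of the counted; it lies above that span. For a further step that belongs to this class, the barrier in the SMD model of acetonitrile is estimated as the one in the conductor-like model of acetonitrile plus 1.2 kcal/mol, plus or minus 0.3 kcal/mol (so far does the span reach from its median); the margin tells how well the one model's barrier can stand in for the other's, nothing on either model's accuracy. This step's barrier by the rule is 33.3 kcal/mol plus 1.2 kcal/mol, which is 34.5 kcal/mol; the calculation in the SMD model of acetonitrile gives 34.9 kcal/mol, a distance of 0.4 kcal/mol, outside the margin; had nothing been added, 1.6 kcal/mol would lie between the two.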